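The forecaster could see no number of the calculation. It could see the drawn structures, the bonds that change, the level and the medium.

The step as drawn is `COC(OC)[C:7]1=[CH:4][C@H:2]([B:3](C)C)[CH:5]=[CH:1]1>>COC(OC)[C:7]1=[CH:1][C@@H:5]([B:3](C)C)[CH:2]=[CH:4]1`. On the left, boron B3 of a dimethylboryl group is bonded to ring carbon C2. On the right, the same boron is bonded to ring carbon C5. The ring has five carbon atoms, and a dimethoxymethyl group stands on one of them, C7. C2 and C5 are neighbours in the ring. In the reactant the ring double bonds lie between C7 and C4 and between C5 and C1. In the product they lie between C1 and C7 and between C2 and C4. B3-C5 forms and B3-C2 breaks. C2-C4 and C1-C7 gain double-bond character, while C5-C1 and C7-C4 drop to a single bond.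

As drawn, from left to right, this step is a [1,5]-sigmatropic shift of a boryl group around a cyclopentadiene ring. The two sides of this step are mirror images of one molecule, which a drawing without stereo marks does not show: the step is degenerate.

What would the transition state look like from the structures alone? The forecaster pictured boron bridging C2 and C5. The forecaster assumed that boron would stay on one face of the ring throughout. It reasoned that the two ends of the step would be mirror images, so the two partial bonds to boron should be equal in length at the saddle point. The forecaster expected each of them to be stretched beyond a normal single bond. The forecaster concluded that the transition state would be central, with the bond being broken and the bond being formed identical there.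

How high would the barrier be? The forecaster reasoned that the empty orbital on boron would accept density from the ring. That should make the step easy, and the migrating group should have no need to invert. The forecaster inferred that the orbital phases would match for a path on one face. The two methyl groups should blunt the Lewis acidity of boron, and that should add to the barrier. The dimethoxymethyl group on C7 was thought to be remote from the migration terminus. Its effect on the barrier should be minor, perhaps a small stabilization of the ring at the saddle point.

The calculation locates a saddle point with a single imaginary frequency of 275i cm-1. B3-C5 makes up 47% of the stretching of the two forming and breaking bonds in the imaginary mode, and B3-C2 makes up 53% of the stretching of the two forming and breaking bonds in the imaginary mode.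

What are the lengths of the two bonds to boron? The bond that breaks starts the path as B3-C2 measuring 1.61 Å at the reactant end of the path. Further on comes B3-C2 measuring 1.80 Å at the transition state. The forecast of 1.90 Å for B3-C2 came out 0.10 Å too long, which counts as a hit. The new bond to boron stands as B3-C5 measuring 1.78 Å. The forecast of 1.90 Å for B3-C5 came out 0.12 Å too long, which counts as a hit. B3-C5 at the transition state, 1.78 Å, and B3-C2, 1.80 Å, are about the same. The path closes with B3-C5 measuring 1.61 Å at the product end of the path.

How far has each bond come, and where on the path does the transition state stand? The charges are IAO charges and the bond orders are of Wiberg's kind, in the IAO basis, at B3LYP-D3(BJ)/def2-SVP. The two bonds to boron appear as B3-C5 with a bond order of 0.54 at the transition state and B3-C2 with a bond order of 0.52. In the ring the calculation has C2-C4 with a bond order of 1.30 and C1-C7 with a bond order of 1.42. Beside them stand C5-C1 with a bond order of 1.29 and C7-C4 with a bond order of 1.41. B3-C5 has covered 56% of the way to its product bond order, and B3-C2 has covered 48% of the way to its product bond order. On average the two forming and breaking bonds stand at 52% of their change in bond order. The blind forecast that the transition state would be central holds: the transition state is central.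

That leaves the height of the climb. Barriers are counted from the minimum at the reactant end of the path; unless something else is named they are given in free energy (low modes after Grimme, 1 M), in the gas phase, at PBE0-D3(BJ)/def2-TZVP//B3LYP-D3(BJ)/def2-SVP. For this step the calculation comes to a barrier in free energy (low modes after Grimme, 1 M) above the minimum at the reactant end of the path at PBE0-D3(BJ)/def2-TZVP//B3LYP-D3(BJ)/def2-SVP in the gas phase that comes to 2.9 kcal/mol. The blind forecast of 14.0 kcal/mol for the barrier in free energy (low modes after Grimme, 1 M) above the minimum at the reactant end of the path at PBE0-D3(BJ)/def2-TZVP//B3LYP-D3(BJ)/def2-SVP in the gas phase came out 11.1 kcal/mol too high.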